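Bonds to sort out in `C[C:5]1(C)[C:9](=O)[O:4][C@@H:6]1c1ccc(C(F)(F)F)cc1>>C[C:5](C)=[C:9]=O.FC(F)(F)c1ccc([CH:6]=[O:4])cc1`: C5-C6 and O4-C9 break, and the one molecule on the left comes apart into two on the right. As drawn, from left to right, this step is a [2+2] cycloreversion of a beta-lactone to a ketene and a carbonyl compound.

Left side first. The lactone ring has four members, running C5, C9, O4, C6 and closing from C6 back to C5. C9 is the carbonyl carbon: it carries an exocyclic oxygen, and its ring neighbours are C5 and the ring oxygen O4. C5 carries two methyl groups and no hydrogen. C6 carries one hydrogen and a phenyl ring, and that phenyl ring has a trifluoromethyl group para to C6. C6 is the one stereocentre drawn in the reactant.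

Right side now. The first product is dimethylketene, `C[C:5](C)=[C:9]=O`, which holds C5 and C9. C5-C9 rises to a double bond, and C9 now has two double bonds, one to C5 and one to its oxygen. C5 is bonded to three carbons here: C9 and the two methyl carbons. The second product is the aldehyde `[O:4]=[CH:6]c1ccc(C(F)(F)F)cc1`, which holds C6 and O4. C6-O4 rises to a double bond. O4 was bonded to two carbons in the ring and is now a carbonyl oxygen on C6 alone. C6 is the aldehyde carbon here and is no longer a stereocentre.

Both levels are run on one set of geometries, from B3LYP-D3(BJ)/def2-SVP; each reaction energy is taken between the separate, relaxed molecules of the two sides; all energies are electronic energies in the gas phase. This step's reaction energy is 25.0 kcal/mol at B3LYP/def2-SVP and 32.4 kcal/mol at B3LYP-D3(BJ)/def2-SVP; that is a shift of +7.4 kcal/mol. Over 167 counted steps of this class, the median shift is +5.4 kcal/mol and eight of ten fall between +3.8 kcal/mol and +6.6 kcal/mol; this step, one of those counted, lies over that span. As to a further step of the class, add 5.4 kcal/mol to its reaction energy at B3LYP/def2-SVP to estimate the one at B3LYP-D3(BJ)/def2-SVP, allowing 1.6 kcal/mol (how far that span reaches from its median); such a margin covers the move from one level to the other and says nothing of the error left at the second. On this step: 25.0 kcal/mol plus 5.4 kcal/mol gives 30.4 kcal/mol, against 32.4 kcal/mol at B3LYP-D3(BJ)/def2-SVP; the difference, 2.0 kcal/mol, is outside the margin.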